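`CC[N:4]=[N+:3]=[N-:5].CO[C:9]1=[CH:7]CCC1=O>>CC[N:4]1[N:3]=[N:5][C@:9]2(OC)C(=O)CC[C@H:7]12`

`N#CC[N:4]=[N+:3]=[N-:5].CO[C:9]1=[CH:7]CCC1=O>>CO[C@@:9]12C(=O)CC[C@@H:7]1[N:4](CC#N)[N:3]=[N:5]2`

The two reactions drawn here belong to one class: read from left to right, each is a 1,3-dipolar cycloaddition of an azide to an alkene.

Both the ethyl member and the cyanomethyl member use the same alkene, `CO[C:9]1=[CH:7]CCC1=O`: a cyclopentenone, whose five-membered carbon ring holds a ketone carbonyl group and a double bond between C7 and C9. C9 bears a methoxy group and stands next to the carbonyl carbon; C7 bears one hydrogen and is joined to a ring methylene group. The partner in each reaction is an organic azide, a chain of three nitrogen atoms in which N3 is the central atom, N5 the free end and N4 the end that bears the carbon substituent. Two bonds form, N4-C7 and N5-C9, and no bond breaks. C7-C9 drops to a single bond, and N4-N3 drops to a single bond. The one change between the two reactions is the group on N4, an atom that gains a bond: the ethyl member has an ethyl group there and the cyanomethyl member a cyanomethyl group, a methylene carbon that bears a cyano group. Each product is a bicycle: a new five-membered ring of N4, N3, N5, C9 and C7, a triazoline, shares C7-C9 with the cyclopentanone ring. C9 keeps its methoxy group, and N4 keeps the varied group.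

The geometries come from B3LYP-D3(BJ)/def2-SVP for both levels; no lower barrier is named where the two lie within 1.0 kcal/mol; the kind of energy and the medium stay the same throughout: electronic energy, in the gas phase; both members' barriers are counted from the separated molecules.

At M06-2X/def2-TZVP the calculation gives 22.4 kcal/mol for the ethyl member and 23.5 kcal/mol for the cyanomethyl member: the ethyl member has the lower barrier, by 1.1 kcal/mol.

At ωB97M-V/def2-TZVP one finds a barrier of 19.8 kcal/mol for the ethyl member and of 20.7 kcal/mol for the cyanomethyl member; with 0.9 kcal/mol between the two, the barriers are too close to call.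

Between M06-2X/def2-TZVP and ωB97M-V/def2-TZVP the two barriers move by -2.6 kcal/mol (the ethyl member) and -2.8 kcal/mol (the cyanomethyl member); with its sign, as the cyanomethyl member's barrier less the ethyl member's, the gap reads +1.1 kcal/mol and then +0.9 kcal/mol: a move of 0.2 kcal/mol.

Over 648 counted pairs, made of 640 reactions of this class, the median size of a barrier's move is 2.3 kcal/mol, that of a gap's move 0.2 kcal/mol; 0.4 kcal/mol or less is the move of eight gaps in ten; 374 of the pairs have a gap that is called at M06-2X/def2-TZVP: at ωB97M-V/def2-TZVP the order is kept in 353 of these, turned round in none and too close to call in 21; the count takes in this pair too.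

When a further pair of the class is taken up, the gap at M06-2X/def2-TZVP stands for the gap at ωB97M-V/def2-TZVP, give or take 0.4 kcal/mol in eight cases of ten; a single barrier is another matter: its median move, 2.3 kcal/mol, is at least twice the gap's, 0.2 kcal/mol; the 0.4 kcal/mol comes from the spread of the gaps' moves and says nothing of the error of either level.

The gap of this pair moves by 0.2 kcal/mol, which lies within the 0.4 kcal/mol that covers eight cases of ten; and the order that is called at M06-2X/def2-TZVP cannot be called at ωB97M-V/def2-TZVP.

How often such an estimate holds was counted on some computed cases of the class; for further cases it may hold less often.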